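The bonds to be made and broken are named by the atom labels in `O=[C:6]=[C:4](c1ccco1)/[CH:3]=[CH:5]\[CH:1]=[CH2:2]>>O=[C:6]1[CH2:2][CH:1]=[CH:5][CH:3]=[C:4]1c1ccco1`. As drawn, from left to right, this step is a six-electron ring closure of a dienylketene to a cyclohexa-2,4-dienone. C6-C2 forms as the one new bond, a carbon-carbon single bond between the central ketene carbon C6 and the methylene end C2 of the diene. C6-C4 drops to a single bond, and C6 keeps its oxygen as a carbonyl group. C1-C2 drops to a single bond, and C3-C5 drops to a single bond as well. C4-C3 rises to a double bond, and C5-C1 rises to a double bond. The reactant is an open chain of six carbons, running C6, C4, C3, C5, C1, C2, with the double bond between C3 and C5 drawn with C4 and C1 on the same side. No hydrogen changes place: C2 carries two hydrogens on each side of the arrow, C1, C5 and C3 carry one each, and C4 and C6 carry none. The one substituent on the chain stands at C4: a furyl group, joined through the ring carbon next to the ring oxygen, and none of its bonds is among those that change. The product holds a new six-membered carbocycle, in which C6 is a ketone carbon, C2 is a methylene group between the carbonyl group and C1, and C4 carries the furyl group on a ring double bond beside the carbonyl group. Geometries from B3LYP-D3(BJ)/def2-SVP; on them electronic energies in the gas phase, barriers from the reactant at its lowest located minimum. +2.8 kcal/mol: by so much this step's barrier moves from B3LYP-D3(BJ)/def2-SVP, 9.7 kcal/mol, to ωB97M-V/def2-TZVP, 12.5 kcal/mol. In its class, 66 steps computed alike, the same change comes to +2.7 kcal/mol in the median and to between +2.2 kcal/mol and +3.2 kcal/mol in eight of ten: this step lies inside that span. A next step of this class computed alike: its barrier at B3LYP-D3(BJ)/def2-SVP plus the class's median, give or take 0.5 kcal/mol, is what to expect at ωB97M-V/def2-TZVP: it held in eight of ten or more of these steps. For this step too the sum came within the allowance: 12.4 kcal/mol, 0.1 kcal/mol from its barrier at ωB97M-V/def2-TZVP; without the median added the miss is 2.8 kcal/mol; this step is one of the 66 steps counted.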